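The bonds that have to be made and broken stand in the labelled reaction `C[S:6]c1ccc(Cl)cc1.C1CC1[C:2](=[O:8])[O:7][OH:5]>>C[S@@:6](c1ccc(Cl)cc1)=[O:5].C1CC1[C:2]([OH:8])=[O:7]`: S6-O5 and H5-O8 form, while O5-H5 and O5-O7 break. The step drawn here, read from left to right, is an oxidation of a sulfide or thiophene at sulfur by a peracid. The sulfide is `C[S:6]c1ccc(Cl)cc1`. Its sulfur atom, S6, carries two carbon groups, a methyl group and a benzene ring, and that ring bears a chlorine atom para to S6. As drawn, S6 has no bond to oxygen in this molecule. The peracid is `[O:8]=[C:2]([O:7][OH:5])C1CC1`. Its carbon C2 stands on a three-membered carbon ring, a cyclopropyl group, and carries two oxygen atoms: O8 by a double bond and O7 by a single bond. O7 is joined by a single bond to O5, the peroxide link of the molecule, and O5 carries the hydrogen H5. The atoms that change their bonds therefore form a chain from C2 through O7 and O5 to H5, with O8 on C2 and S6 as the outside partner of O5. The bond O5-O7 is the one that separates the two halves of the peracid. At C2, O7-C2 rises to a double bond and C2-O8 drops to a single bond. The methyl group, the benzene ring with its chlorine atom and the cyclopropyl group keep all their bonds as drawn. What is new in `C[S@:6](=[O:5])c1ccc(Cl)cc1`, a sulfoxide, is the oxygen on sulfur: S6 now bears O5 beside its methyl group and its ring. The other product, `[O:7]=[C:2]([OH:8])C1CC1`, is a carboxylic acid whose hydrogen (the former H5) now stands on O8. Counted from the separated molecules; in this class two molecules meet at the saddle point; all at B3LYP-D3(BJ)/def2-SVP, geometries and harmonic frequencies too, as ideal gases at 298.15 K and 1 atm each. From electronic to Gibbs free energy a barrier adds three changes: zero-point energy, thermal enthalpy, and entropy times minus the temperature. A correction of +10.7 kcal/mol leads from 5.6 kcal/mol in electronic energy to 16.3 kcal/mol in free energy. The entropy term alone comes to +11.0 kcal/mol: at the saddle point two molecules move as one unit, and free motion has turned into vibration. In the 69 reactions counted for this class the median correction is +10.5 kcal/mol, four in five from +9.8 kcal/mol to +11.9 kcal/mol; here it lies inside that range. A margin of 1.4 kcal/mol around the electronic barrier plus 10.5 kcal/mol took in at least four in five of these reactions: keep it for a further reaction. Here: 5.6 kcal/mol plus 10.5 kcal/mol makes 16.1 kcal/mol, against 16.3 kcal/mol computed: 0.2 kcal/mol apart, inside the margin.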